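Look at the step as drawn: `C[Si](C)(C)C[C:1]1=[CH:6][CH:8]=[CH:4][CH2:9][S:7]1>>C[Si](C)(C)C[C:1](/[CH:6]=[CH:8]\[CH:4]=[CH2:9])=[S:7]`. What sits on or next to the reacting atoms? C1 carries a trimethylsilylmethyl group, the one substituent on the ring. C9, next to sulfur, is a methylene carbon, and C6, C8 and C4 each carry one hydrogen. As drawn, from left to right, this step is a six-electron ring opening of a 2H-thiopyran, in which the bond from sulfur to the saturated ring carbon breaks, to an open-chain thiocarbonyl compound with a cis middle double bond.

What exactly do you have on the left? The reactant is a six-membered ring of five carbons and one sulfur. Its two double bonds are C6-C1 and C4-C8, and S7 joins the two carbons C1 and C9. Which bond is gone on the right? S7-C9 breaks, and sulfur is now bound to one carbon. Are any atoms joined on the right that were apart on the left? You will find none. What you do find is a new arrangement of the bonds that were there already. S7-C1 rises to a double bond, C9-C4 rises to a double bond, and C8-C6 rises to a double bond. Meanwhile C6-C1 drops to a single bond, and C4-C8 drops to a single bond. And what is the molecule on the right? It is an open chain of five carbons running from C1 to C9: C9 is a terminal methylene at one end, and C1 is the thiocarbonyl carbon at the other.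

For both reaction energies the reactant side's energy is taken off the product side's: a difference between the reactant and the product, each at its lowest located minimum; in this class one molecule becomes another; everything here is at B3LYP-D3(BJ)/def2-SVP in the gas phase, the geometries and harmonic frequencies too. This step's reaction energy is 13.1 kcal/mol in electronic energy and 12.3 kcal/mol with zero-point energy: a correction of -0.8 kcal/mol. The correction is a change in zero-point energy, the energy that every vibration keeps even at absolute zero: as many molecules leave as entered, and what changes is how stiff the vibrations are. Over all 14,077 computed steps in which one molecule becomes another, whatever their class, none larger than 26 non-hydrogen atoms, the corrections have their median at 0.0 kcal/mol; -0.9 kcal/mol to +1.8 kcal/mol holds four in five; a step of an unknown class can go by its electronic reaction energy alone, give or take 1.8 kcal/mol. For the 290 steps counted in this class alone the correction has a median of -1.0 kcal/mol and spans -1.2 kcal/mol to -0.8 kcal/mol in four cases of five; this step's own correction lies at the upper end of that range. The class's rule gives a further step's reaction energy with zero-point energy as its electronic reaction energy less 1.0 kcal/mol, give or take 0.2 kcal/mol, as far as that range reaches from the median; a margin here is on the correction alone, not on the reaction energy's own accuracy. This step by the coarser rule: 13.1 kcal/mol unchanged, against 12.3 kcal/mol from the calculation, a gap of 0.8 kcal/mol, inside that rule's margin of 1.8 kcal/mol. Worked with the class's median, 13.1 kcal/mol less 1.0 kcal/mol comes to 12.1 kcal/mol, 0.2 kcal/mol from the computed 12.3 kcal/mol, inside the class's margin of 0.2 kcal/mol; on this step the class's rule is the closer of the two.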